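The bonds to be made and broken can be read straight off the reaction: `C[Si](C)(C)C[C:4](/[CH:7]=[C:8](/C)[O:6][SiH3:2])=[O:5]>>C[Si](C)(C)C/[C:4](=[CH:7]/[C:8](C)=[O:6])[O:5][SiH3:2]`. As drawn, from left to right, this step is a 1,5-shift of a silyl group between the two oxygens of a silyl enol ether of a 1,3-dicarbonyl compound. O5-Si2 has to form and O6-Si2 has to break, so the silicon atom Si2 leaves O6 and ends up on O5. The two oxygens sit at the ends of a three-carbon chain, C4, C7 and C8. In the reactant, O5 is a ketone oxygen: it is double-bonded to C4 and bears nothing else. O6 is single-bonded to C8 and bears Si2, a silicon with three hydrogens and no other substituent. Beyond O5 and C7, C4 bears a methylene group, and that methylene carries a trimethylsilyl group. C7 bears one hydrogen and is double-bonded to C8. Beyond O6, C8 bears a methyl group. As drawn, O6 and C4 stand on the same side of the C7-C8 double bond. Four further bonds change order. C4-C7 rises to a double bond, and C8-O6 rises to a double bond. O5-C4 drops to a single bond, and C7-C8 drops to a single bond. New in the product is the O5-Si2 bond: C4 now bears a silylated oxygen and is double-bonded to C7, while C8 is now a ketone carbon with a bare O6 and its methyl group. As drawn, O5 and C8 stand on the same side of the new C4-C7 double bond. Counted from the reactant at its lowest located minimum: electronic energies, gas phase, geometries from B3LYP-D3(BJ)/def2-SVP throughout. Between M06-2X/def2-TZVP and ωB97M-V/def2-TZVP this step's barrier moves by -0.5 kcal/mol: from 5.0 kcal/mol to 4.5 kcal/mol. In its class, 96 steps computed alike, the same change comes to -1.3 kcal/mol in the median and to between -1.8 kcal/mol and -0.6 kcal/mol in eight of ten: this step lies over the upper end of that span. What to allow for on a next step of this class computed alike: 0.7 kcal/mol around the barrier at M06-2X/def2-TZVP with the class's median added, as in eight of ten or more of these steps. This step's own sum, 3.7 kcal/mol, misses its barrier at ωB97M-V/def2-TZVP by 0.8 kcal/mol: more than the allowance; taken as it is, the barrier at M06-2X/def2-TZVP misses that at ωB97M-V/def2-TZVP by 0.5 kcal/mol; this step is itself among the 96 steps counted.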